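What would somebody think on seeing only `C=[C:1]=[C:5](O)[CH:8](N)[C:4](C)=O>>C=[C:1]([C:4](C)=O)/[C:5](O)=[CH:8]\N`? The forecaster thought of a shift of the acetyl group, with its carbonyl carbon bridged between the carbon it leaves and the carbon that receives it.

What can be read off the drawn structures? In the reactant `C=[C:1]=[C:5](O)[CH:8](N)[C:4](C)=O` the acetyl carbon C4 is bonded to C8, which also bears the amino group. C5 bears the hydroxy group and is the neighbour of both C8 and C1, and C1 is the middle carbon of the allene. In the product `C=[C:1]([C:4](C)=O)/[C:5](O)=[CH:8]\N` the acetyl group stands on C1. Between the two pictures C4-C8 breaks and C4-C1 forms. C5-C1 drops to a single bond, and C5-C8 rises to a double bond. The reacting atoms C1, C5, C8 and C4 make up a ring of four atoms at the transition state.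

How high did the forecaster expect the barrier to be? The forecaster reasoned that the nitrogen lone pair would push electron density into C8 as the bond to C4 gives way. It reasoned that the hydroxy group on C5 would likewise enrich the allene, so that C1 could receive the acyl carbon. In the forecaster's view these two groups should ease a polar bridged arrangement, and the barrier was expected to come out below that of an acyl shift without them.

What did the forecaster expect of the geometry? The forecaster judged that the product would gain a conjugated system and would shed the cumulated double bonds, so the step should release a good deal of energy. The forecaster concluded that the transition state should therefore look like the reactant. C4-C8 was expected to be stretched only a little, and C4-C1 was expected to be still long.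

What does the saddle point look like? The calculation gives C4-C8 at 1.80 Å and C4-C1 at 1.77 Å at the transition state. For what comes next, by bond order is meant the Wiberg bond order in the IAO basis, by charge the IAO charge, at B3LYP-D3(BJ)/def2-SVP on the data set's geometries. The calculation finds a C4-C8 bond order of 0.63 at the transition state and a C4-C1 bond order of 0.60. The two bonds of the hinge show a C5-C1 bond order of 1.24 and a C5-C8 bond order of 1.07.

How far has each of the two bonds to C4 changed? On their shares: C4-C8 stands at 33% of its change in bond order, and C4-C1 stands at 61% of its change in bond order. The calculation also gives a mean: on average the two forming and breaking bonds stand at 47% of their change in bond order.

Where does the charge sit? The calculation puts 0.32 e on C4, with -0.11 e on C1 and -0.09 e on C8.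

How are the energies to be read? In this text energies are given in electronic energy at B3LYP-D3/TZVP in the gas phase, unless something else is named, and a barrier is counted from the reactant as the data set optimised it on its own. The energies are the RGD1 data set's own, at B3LYP-D3/TZVP; the set assigned the saddle point to this reaction with a trained classifier and reports no path followed from it at a DFT level; bond orders and charges are ours, at B3LYP-D3(BJ)/def2-SVP on the data set's geometries. The data set lists this step in the opposite direction: the side told here as the reactant is the one that it lists as the product, and the barrier told here is counted from the data set's own energies of the saddle point and of that side.

How high is the barrier? The calculation gives a barrier of 52.2 kcal/mol in electronic energy at B3LYP-D3/TZVP in the gas phase (above the reactant as the data set optimised it on its own).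

What lies on the product side? The calculation gives a reaction energy of -15.3 kcal/mol in electronic energy at B3LYP-D3/TZVP in the gas phase (between the molecules of the two sides, each as the data set optimised it on its own). For the way back it gives a reverse barrier of 67.4 kcal/mol in electronic energy at B3LYP-D3/TZVP in the gas phase (above the product as the data set optimised it on its own).

What became of the forecast, item by item? On the barrier: the blind forecast of 27.0 kcal/mol for the barrier in electronic energy at B3LYP-D3/TZVP in the gas phase (above the reactant as the data set optimised it on its own) came out 25.2 kcal/mol too low. On the breaking bond: the blind forecast of 1.95 Å for C4-C8 at the transition state came out 0.15 Å too long, which counts as a hit. On the forming bond: the forecast of 2.25 Å for C4-C1 came out 0.48 Å too long. On the look of the saddle point: the blind forecast that the transition state would be early does not hold: the saddle point is central.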